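`C[N-:3][N+:2]#[C:8]C(F)(F)F.CC(=O)[C:6](C)=[CH2:9]`

C8-C6 and N3-C9 are the two new bonds that have to be made. Nothing has to break outright. C8-N2 drops from a triple bond to a double bond, and C6-C9 drops to a single bond. N2 and N3 stay joined, drawn with a single line on both sides.

One reactant is `C[N-:3][N+:2]#[C:8]C(F)(F)F`. Its reacting part is a chain of three atoms, C8, N2 and N3 in that order. N2 is the middle atom: it carries the formal plus charge and has no substituent. N3 carries the formal minus charge and a methyl group. C8 has one substituent, a trifluoromethyl group.

The other reactant is `CC(=O)[C:6](C)=[CH2:9]`, methyl isopropenyl ketone. C9 is its methylene end, with two hydrogens and nothing else. C6 has no hydrogen: it carries a methyl group and an acetyl group, and the carbonyl carbon of that acetyl group is bonded directly to C6.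

So the substituted carbon of the double bond goes to the carbon end of the chain, and the methylene end goes to the methylated nitrogen. At the transition state the reacting atoms form a ring of five atoms, and the ketone's carbonyl group is s-cis to the reacting C6-C9 double bond.

The product is the pyrazoline `CC(=O)[C@@:6]1(C)[C:8](C(F)(F)F)=[N:2][N:3](C)[CH2:9]1`. Its ring has five atoms, and going round it they are C6, C8, N2, N3 and C9. The trifluoromethyl group stays on C8, which keeps a double bond to the neighbouring nitrogen. N3 keeps its methyl group and is now neutral, and N2 still has no substituent. C9 is a ring methylene between N3 and C6. C6 is now a quaternary stereocentre, drawn as one configuration, with its methyl group, its acetyl group and two ring bonds. The ketone stays intact outside the ring.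

A card of this reaction's class is counted over 33 reactions that we have computed ourselves, each with a path that joins its two ends; each is, as drawn, a 1,3-dipolar cycloaddition of a nitrile imine to an alkene; all of them are computed here along the path that bonds the substituted carbon of the alkene to the carbon end of the dipole, and pair a nitrile imine with a 1,1-disubstituted alkene, allene, a doubly activated cyclic alkene or a doubly activated open-chain alkene. The level is ωB97M-V/def2-TZVP//B3LYP-D3(BJ)/def2-SVP in the gas phase, the energies are electronic, and a barrier counts from the separated molecules. The card's barriers have a median of 7.8 kcal/mol; eight of ten lie between 3.4 kcal/mol and 11.7 kcal/mol. With each member left out in turn, the median of the others misses its barrier by 3.2 kcal/mol on the mean and comes within two kcal/mol for 39% of them. The card's estimate for this reaction, made without it, comes to 8.0 kcal/mol. Its calculated barrier is 7.1 kcal/mol. That lies inside the span of the card's middle eight tenths. The estimate came out 0.9 kcal/mol too high, a miss smaller than the card's mean error of 3.2 kcal/mol. At the saddle point, C8-C6 measures 2.29 Å to 2.45 Å in eight of ten of the card's reactions, 2.34 Å by the card's estimate and 2.43 Å in the calculation; N3-C9 measures 2.18 Å to 2.43 Å in eight of ten of the card's reactions, 2.36 Å by the card's estimate and 2.31 Å in the calculation. The saddle point is early, judged by how far the bond changes have come.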